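I start with what is drawn. The reactant is `C/[N:9]=[C:1](\N)[C:7](C)=[CH2:4]`. N9 carries a methyl group and is doubly bonded to C1. C1 bears an amino group and is joined to C7. C7 bears a methyl group and is doubly bonded to C4, a terminal methylene end. That gives a chain of four reacting atoms with nitrogen at one end and carbon at the other.

The product is `C[N:9]1[CH2:4][C:7](C)=[C:1]1N`. Here N9 and C4 are joined, so a ring of four atoms has closed. I list the changes. C4-N9 forms. C7-C4 drops to a single bond. C1-C7 rises to a double bond. C1-N9 drops to a single bond. One new bond, nothing cut.

What would one expect from this alone? The forecaster reasoned that a single forming bond with both ends twisting toward each other should leave no room for a resting place on the way. It therefore expected the path to run in one stage. The forecaster judged the small ring with its inner double bond to be costly, so that the product should lie above the open chain. The forecaster thought the amino group and the methyl on N9 would ease the closure somewhat, and it expected the barrier to stay high all the same. The forecaster argued that a step going this much uphill should have a transition state resembling the product, and it guessed a late one.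

Now I walk the path. I fix the conventions. For the energies, energies are given in electronic energy at B3LYP-D3(BJ)/def2-SVP in the gas phase, unless something else is named, and a barrier is counted from the minimum at the reactant end of the path. For the bonds, by bond order is meant the Wiberg bond order in the IAO basis, by charge the IAO charge.

I watch the gap between the two chain ends. The calculation gives a point where at 22% of the stretch of the path in which the bonds change the electronic energy at B3LYP-D3(BJ)/def2-SVP in the gas phase is 38.9 kcal/mol above the minimum at the reactant end of the path, with C4-N9 at 2.23 Å (bond order 0.24).

Next question: where is the top? The calculation finds that the transition state lies at 52% of the stretch of the path in which the bonds change. On its position: the blind forecast that the transition state would be late does not hold: judged by how far the bond changes have come, the transition state is central.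

How high is the top? The calculation gives a barrier of 47.7 kcal/mol in electronic energy above the minimum at the reactant end of the path at B3LYP-D3(BJ)/def2-SVP in the gas phase. A second level on the same geometry gives a barrier of 49.3 kcal/mol in electronic energy above the minimum at the reactant end of the path at ωB97M-V/def2-TZVP//B3LYP-D3(BJ)/def2-SVP in the gas phase. On the height: the blind forecast of 42.0 kcal/mol for the barrier in electronic energy above the minimum at the reactant end of the path at B3LYP-D3(BJ)/def2-SVP in the gas phase came out 5.7 kcal/mol too low.

I move past the top and look at the ring-closing contact again. The calculation finds that at 74% of the stretch of the path in which the bonds change the electronic energy at B3LYP-D3(BJ)/def2-SVP in the gas phase is 42.3 kcal/mol above the minimum at the reactant end of the path, with C4-N9 at 1.83 Å (bond order 0.80).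

One question is left, the shape of the path as a whole. On that: the blind forecast that the path would run in one stage holds: the path has a single stage.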